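Bonds to be made and broken in `[H]/N=[CH:3]/[C@@H:4](N)[CH2:2]C>>C/[CH:2]=[CH:4]/N.N=[CH2:3]`: which are they, and between which named atoms? The steps classed with this one are steps that start from one molecule, taken from two public data sets and computed anew; they share one pattern of bonds with it: a carbon-hydrogen bond forms, a carbon-carbon bond breaks, a carbon-hydrogen bond breaks and a carbon-carbon single bond becomes a double bond. The class takes in which changing bonds share an atom and leaves out all else in a structure; in size the members go up to 10 non-hydrogen atoms.

The reactant is an open chain of four carbons: C3, C4, C2 and a terminal methyl group. C3 is an imine carbon: it bears one hydrogen and a double bond to a nitrogen that carries one hydrogen. C4 is the stereocentre as drawn, with one hydrogen, an amino group, C3 and C2 on it. C2 is a methylene carbon between C4 and the methyl group, and H2 is one of its two hydrogens. The answer has four entries. C3-H2 forms. C2-H2 breaks. C4-C3 breaks. C4-C2 rises to a double bond. At the saddle point the reacting atoms C2, C4, C3 and H2 form a ring of four atoms. Two molecules result. In `C/[CH:2]=[CH:4]/N` the new double bond joins C2 and C4: C2 now bears the methyl group and one hydrogen, C4 the amino group and one hydrogen, and the double bond is drawn trans. In the other product, `[CH2:3]=N`, C3 now bears two hydrogens, the former H2 among them.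

The two barriers are taken from the minimum at the reactant end of the path; one level serves throughout, B3LYP-D3(BJ)/def2-SVP, for geometries and harmonic frequencies too; free energies are for an ideal gas at 1 atm, 298.15 K; in this class one molecule passes through the saddle point. From electronic to Gibbs free energy a barrier adds three changes: zero-point energy, thermal enthalpy, and entropy times minus the temperature. For this step the calculation gives 81.8 kcal/mol in electronic energy and 78.3 kcal/mol in free energy: its correction is -3.5 kcal/mol. 270 steps of the class are counted: their median correction is -3.1 kcal/mol, and four of five run from -6.1 kcal/mol to -2.0 kcal/mol; this step's correction lies inside that range. To estimate a further step of this class, take 3.1 kcal/mol off its electronic barrier and expect to be within 3.0 kcal/mol, as for at least four in five counted steps. 81.8 kcal/mol less 3.1 kcal/mol leaves 78.7 kcal/mol; computed: 78.3 kcal/mol; the gap, 0.4 kcal/mol, lies inside the margin.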